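`Fc1ccc([C:10]2=[C:5](F)[C:4](=[O:6])[C:9](=[O:2])[O:3]2)cc1>>[O+:2]#[C-:9].Fc1ccc([C:10](=[O:3])[C:5](F)=[C:4]=[O:6])cc1`

`N#CC[C:10]1=[C:5](F)[C:4](=[O:6])[C:9](=[O:2])[O:3]1>>N#CC[C:10]([C:5](F)=[C:4]=[O:6])=[O:3].[C-:9]#[O+:2]`

One class holds both reactions shown: taken from left to right as drawn, either one is a loss of carbon monoxide from a furan-2,3-dione to an alpha-oxoketene.

The single change between the two structures is the group on C10: a 4-fluorophenyl ring in the 4-fluorophenyl member, a cyanomethyl group in the cyanomethyl member. The left-hand side of each member holds one molecule, a five-membered ring of four carbons and one oxygen. That ring runs from O3 through C9, C4, C5 and C10 back to O3; C9 bears O2 and C4 bears O6 as carbonyl oxygens, C5 bears a fluorine, and C5-C10 is the ring double bond. The right-hand side of each member holds two molecules: carbon monoxide, made of C9 and O2, and an open chain in which C10 is a ketone carbon and the fluorine-bearing C5 links it to the ketene unit of C4 and O6. Two bonds break, O3-C9 and C9-C4. The right-hand side joins no pair of atoms that is unbonded on the left-hand side. O3-C10 rises to a double bond, C4-C5 rises to a double bond, C9-O2 rises to a triple bond, and C5-C10 drops to a single bond. The changed group is bonded to C10 on each side, and C10 is an end of both O3-C10 and C5-C10, which places the group on an atom whose bonds change. Neither bond that breaks ends at C10; O3, an end of O3-C9, is its neighbour. The atom bonded to C10 is a ring carbon in the 4-fluorophenyl member and a methylene carbon in the cyanomethyl member.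

For both members the reaction energy is taken between the separate, relaxed molecules of the two sides, right-hand side less left-hand side; the four reaction energies are electronic energies, computed at B3LYP-D3(BJ)/def2-SVP; structures are not part of the comparison: reactants and products are the gas-phase ones in both media; lower means more negative or less positive, and a lower member is named only where the two differ by more than 1.0 kcal/mol.

In the gas phase the reaction energy of the 4-fluorophenyl member is 31.2 kcal/mol and that of the cyanomethyl member 25.1 kcal/mol; the cyanomethyl member's reaction energy is the lower of the two, by 6.1 kcal/mol.

For the reaction energy in a conductor-like polarizable continuum model of toluene the calculation returns 32.5 kcal/mol for the 4-fluorophenyl member and 26.3 kcal/mol for the cyanomethyl member: a difference of 6.2 kcal/mol, and the cyanomethyl member lies lower.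

Subtracting the 4-fluorophenyl member's reaction energy from the cyanomethyl member's gives the energy of a formal exchange: the cyanomethyl member's reaction forwards, the 4-fluorophenyl member's backwards.

The shifts from the gas phase to the conductor-like model of toluene are +1.3 kcal/mol (the 4-fluorophenyl member) and +1.2 kcal/mol (the cyanomethyl member): the difference goes from -6.1 kcal/mol to -6.2 kcal/mol, a change of 0.1 kcal/mol.

For this class the count runs over 387 pairs, which draw on 281 reactions: the median shift of a reaction energy is 1.0 kcal/mol in size, the median change of a difference 0.2 kcal/mol; eight in ten differences change by 0.5 kcal/mol or less; a lower member can be named in the gas phase in 227 pairs: in the conductor-like model of toluene the same member is lower in 221, the other in none, and the call is too close in 6; this pair is one of the pairs counted for the class.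

Looking ahead to the next pair of this class, estimate the difference in the conductor-like model of toluene by the one in the gas phase; eight times out of ten the two lie within 0.5 kcal/mol; the ranking is kept in 221 of 227 ranked pairs; one reaction energy alone shifts by 1.0 kcal/mol in the median, at least double the 0.2 kcal/mol of a difference; the accuracy of the continuum model is not what these counts test.

This pair: a change of 0.1 kcal/mol in the difference, within the 0.5 kcal/mol that covers eight pairs in ten; in the gas phase as in the conductor-like model of toluene, the lower reaction energy belongs to the cyanomethyl member.

How often such an estimate holds was counted on some computed cases of the class; for further cases it may hold less often.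

With the geometries unchanged, a better level, ωB97M-V/def2-TZVP, gives gas-phase reaction energies of +23.2 kcal/mol for the 4-fluorophenyl member and +18.4 kcal/mol for the cyanomethyl member.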